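Notes to self: one saddle point, several barriers. The reaction as drawn: `C[C:9]#[N+:5][N-:3][C:6](c1cccc(F)c1)=[C:4](C)[CH3:2]>>C/[CH:9]=[N:5]/[N:3]=[C:6](/c1cccc(F)c1)[C:4](C)=[CH2:2]`. On the left, C9 is the nitrile carbon; it carries a methyl group and is bonded to N5. N5 is bonded to N3, and N3 to C6. C6 carries the fluorophenyl ring and is drawn double to C4. C4 carries two methyl groups, and one of them is C2, the carbon that holds H2. So the H2-C9 bond forms and the H2-C2 bond breaks. Comparing the two drawings, C2-C4 rises to a double bond, C6-N3 rises to a double bond and C4-C6 drops to a single bond, while N5-C9 goes from a triple bond on the left to a double bond on the right.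

The step drawn here, read from left to right, is a [1,6] shift of hydrogen from a methyl group, cis to the dipole on the far carbon of the vinyl group, to the nitrile carbon of an N-vinyl nitrile imine, giving an azine.

This shift is one of two rival steps of this nitrile imine, and this calculation does not show it to beat the other, ring closure to a 4H-pyrazole.

How high is the saddle point above the reactant? How far does that figure move from one kind of energy to the next? And where does the product lie relative to the reactant?

For these notes, unless something else is named, barriers are counted from the reactant at its lowest located minimum and given in electronic energy, in the gas phase, at ωB97M-V/def2-TZVP//B3LYP-D3(BJ)/def2-SVP. The starting figure for this step is a barrier of 24.8 kcal/mol above the reactant at its lowest located minimum, in electronic energy at ωB97M-V/def2-TZVP//B3LYP-D3(BJ)/def2-SVP in the gas phase.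

Zero-point energy is the first thing to bring in, and the calculation then has a barrier of 22.3 kcal/mol above the reactant at its lowest located minimum, in electronic energy with zero-point energy at ωB97M-V/def2-TZVP//B3LYP-D3(BJ)/def2-SVP in the gas phase. The same move, seen as a shift: at B3LYP-D3(BJ)/def2-SVP in the gas phase, electronic energy with zero-point energy in place of electronic energy lowers the barrier, counted from the reactant at its lowest located minimum, by 2.5 kcal/mol.

Enthalpy comes next, and the step carries a barrier of 21.3 kcal/mol above the reactant at its lowest located minimum, in enthalpy at ωB97M-V/def2-TZVP//B3LYP-D3(BJ)/def2-SVP in the gas phase. As a shift, at B3LYP-D3(BJ)/def2-SVP in the gas phase, enthalpy in place of electronic energy lowers the barrier, counted from the reactant at its lowest located minimum, by 3.5 kcal/mol.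

Then free energy, where the saddle point stands at a barrier of 24.2 kcal/mol above the reactant at its lowest located minimum, in free energy (harmonic, 1 atm) at ωB97M-V/def2-TZVP//B3LYP-D3(BJ)/def2-SVP in the gas phase. Seen as a shift again, at B3LYP-D3(BJ)/def2-SVP in the gas phase, free energy (harmonic, 1 atm) in place of electronic energy moves the barrier, counted from the reactant at its lowest located minimum, by 0.6 kcal/mol: the two values count as about the same.

Now the soft vibrations. The treatment of low modes after Grimme places each vibration's entropy between that of a harmonic oscillator and that of a free rotor, nearer the rotor the softer the vibration, while zero-point energy and enthalpy stay harmonic. With this treatment the step has a barrier of 23.6 kcal/mol above the reactant at its lowest located minimum, in free energy (low modes after Grimme, 1 atm) at ωB97M-V/def2-TZVP//B3LYP-D3(BJ)/def2-SVP in the gas phase. For the shift, at B3LYP-D3(BJ)/def2-SVP in the gas phase, free energy (low modes after Grimme, 1 atm) in place of electronic energy lowers the barrier, counted from the reactant at its lowest located minimum, by 1.2 kcal/mol.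

The standard state is the last item on this list. The harmonic treatment there has a barrier of 24.2 kcal/mol above the reactant at its lowest located minimum, in free energy (harmonic, 1 M) at ωB97M-V/def2-TZVP//B3LYP-D3(BJ)/def2-SVP in the gas phase. The treatment after Grimme has a barrier of 23.6 kcal/mol above the reactant at its lowest located minimum, in free energy (low modes after Grimme, 1 M) at ωB97M-V/def2-TZVP//B3LYP-D3(BJ)/def2-SVP in the gas phase.

That leaves the azine at the end of the path. The step has a -25.4 kcal/mol reaction energy between the minima at the two ends of the path, in electronic energy at B3LYP-D3(BJ)/def2-SVP in the gas phase. The step also has a -30.5 kcal/mol reaction energy between the minima at the two ends of the path, in electronic energy at ωB97M-V/def2-TZVP//B3LYP-D3(BJ)/def2-SVP in the gas phase.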